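`CC(=O)N(C)[C:8](=[CH2:1])[CH-:6][N+:5](C)=[CH2:4]`

Which bonds have to be made and broken among C1, C4, N5, C6 and C8? Read them off the drawing: `CC(=O)N(C)[C:8](=[CH2:1])[CH-:6][N+:5](C)=[CH2:4]>>CC(=O)N(C)[C:8]1=[CH:6][N:5](C)[CH2:4][CH2:1]1`. The step drawn here, read from left to right, is a 1,5-electrocyclisation of a C-vinyl azomethine ylide. What do you have on the left? You have an open chain with two formal charges, a positive one on N5 and a negative one on C6. N5 is double-bonded to the methylene end C4 and carries a methyl group. C6 bears one hydrogen and is joined by a single bond to C8. C8 is double-bonded to a second methylene end, C1, and carries an amide nitrogen with a methyl group and an acetyl group. What do you have on the right? You have a neutral molecule, a five-membered ring that holds one nitrogen. Which bond is new? C4-C1 forms, and it closes the ring through C8, C6 and N5. The drawing marks no bond as breaking. What becomes of the double bonds? N5-C4 drops to a single bond, C8-C1 drops to a single bond, and C6-C8 rises to a double bond. The formal charges on N5 and C6 are gone. One set of geometries, optimised at B3LYP-D3(BJ)/def2-SVP, serves both levels; the comparison is of electronic energies in the gas phase; reaction energies are differences between the reactant and the product, each at its lowest located minimum. This step's reaction energy reads -37.5 kcal/mol at B3LYP-D3(BJ)/def2-SVP and -34.4 kcal/mol at B3LYP-D3(BJ)/def2-TZVP: a shift of +3.1 kcal/mol. In this class, with 124 steps counted, shifts run from +2.3 kcal/mol to +3.9 kcal/mol in eight cases of ten, with a median of +2.9 kcal/mol; this step, one of those counted, lies inside that span. For a further step in this class, add 2.9 kcal/mol to its reaction energy at B3LYP-D3(BJ)/def2-SVP to estimate the one at B3LYP-D3(BJ)/def2-TZVP, give or take 1.0 kcal/mol (how far that span reaches from its median); it is the shift's spread that the margin measures: how near either level comes to the true value is another matter. This step by the rule: -37.5 kcal/mol plus 2.9 kcal/mol comes to -34.6 kcal/mol; at B3LYP-D3(BJ)/def2-TZVP the calculation gives -34.4 kcal/mol; the difference, 0.2 kcal/mol, is inside the margin.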